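We start with the two bonds in `C[S:4]Cc1ccoc1.[CH3:8][Br:7]>>C[S@+:4](Cc1ccoc1)[CH3:8].[Br-:7]`: S4-C8 is the new bond, and C8-Br7 breaks. The step drawn here, read from left to right, is a bimolecular alkylation of a sulfide by an alkyl halide to a sulfonium salt. Let us read the board slowly. S4 carries a methyl group and a methylene group, and that methylene group is attached to a five-membered ring with one oxygen in it. C8 is a methyl carbon bonded to Br7. On the right, S4 carries three carbon groups and a formal positive charge, and Br7 stands alone as bromide with a formal negative charge. The ring appears on both sides as drawn. So two neutral molecules go in, and a cation and an anion come out.

How high is the saddle point between these two ends? And when we write a barrier on the board, which number do we mean? Each kind of energy attaches its own value to this one saddle point, and we go through them in order.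

We need a convention before any number: barriers are counted from the separated molecules; unless something else is named they are given in electronic energy, in a conductor-like polarizable continuum model of acetonitrile, at ωB97M-V/def2-TZVP//B3LYP-D3(BJ)/ma-def2-SVP (with p functions on hydrogen); the geometries were optimised in that medium too. For the bare saddle point, the calculation finds a 16.5 kcal/mol barrier in electronic energy above the separated molecules at ωB97M-V/def2-TZVP//B3LYP-D3(BJ)/ma-def2-SVP (with p functions on hydrogen) in a conductor-like polarizable continuum model of acetonitrile. Now we bring in the zero-point energy, and the step stands at a 17.1 kcal/mol barrier in electronic energy with zero-point energy above the separated molecules at ωB97M-V/def2-TZVP//B3LYP-D3(BJ)/ma-def2-SVP (with p functions on hydrogen) in a conductor-like polarizable continuum model of acetonitrile. The next entry on our board is a 17.1 kcal/mol barrier in enthalpy above the separated molecules at ωB97M-V/def2-TZVP//B3LYP-D3(BJ)/ma-def2-SVP (with p functions on hydrogen) in a conductor-like polarizable continuum model of acetonitrile.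

The free energy of activation is the difference in Gibbs energy between the saddle point and the separated starting molecules, at a given temperature and standard state. With every mode treated as harmonic, we arrive at a 27.3 kcal/mol barrier in free energy (harmonic, 1 atm) above the separated molecules at ωB97M-V/def2-TZVP//B3LYP-D3(BJ)/ma-def2-SVP (with p functions on hydrogen) in a conductor-like polarizable continuum model of acetonitrile. Taking up the low modes, we write down a 28.1 kcal/mol barrier in free energy (low modes after Grimme, 1 atm) above the separated molecules at ωB97M-V/def2-TZVP//B3LYP-D3(BJ)/ma-def2-SVP (with p functions on hydrogen) in a conductor-like polarizable continuum model of acetonitrile. Then comes the standard state, and the harmonic treatment now stands at a 25.4 kcal/mol barrier in free energy (harmonic, 1 M) above the separated molecules at ωB97M-V/def2-TZVP//B3LYP-D3(BJ)/ma-def2-SVP (with p functions on hydrogen) in a conductor-like polarizable continuum model of acetonitrile. With the low modes treated as well, our last entry is a 26.2 kcal/mol barrier in free energy (low modes after Grimme, 1 M) above the separated molecules at ωB97M-V/def2-TZVP//B3LYP-D3(BJ)/ma-def2-SVP (with p functions on hydrogen) in a conductor-like polarizable continuum model of acetonitrile.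

Where does the step lead? The geometry level shows a reaction energy of -10.0 kcal/mol in electronic energy between the minima at the two ends of the path at B3LYP-D3(BJ)/ma-def2-SVP (with p functions on hydrogen) in a conductor-like polarizable continuum model of acetonitrile. The calculation also has a reaction energy of -10.2 kcal/mol in electronic energy between the minima at the two ends of the path at ωB97M-V/def2-TZVP//B3LYP-D3(BJ)/ma-def2-SVP (with p functions on hydrogen) in a conductor-like polarizable continuum model of acetonitrile.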